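`[F:1][C:9][F:2].CC(C)(c1ccc(Cl)cc1)[C:4]#[CH:8]`

Two bonds have to be made, C9-C8 and C9-C4, in the step drawn as `[F:1][C:9][F:2].CC(C)(c1ccc(Cl)cc1)[C:4]#[CH:8]>>CC(C)(c1ccc(Cl)cc1)[C:4]1=[CH:8][C@:9]1([F:1])[F:2]`. The step drawn here, read from left to right, is an addition of a singlet carbene to an alkyne (a cyclopropene forms). On the reactant side stand two separate molecules. The carbene `[F:1][C:9][F:2]` is a single carbon, C9, that bears the two fluorine atoms F1 and F2 and nothing else. The alkyne `[CH:8]#[C:4]C(C)(C)c1ccc(Cl)cc1` has its triple bond between C4 and C8 at the end of the chain: C8 carries one hydrogen, and C4 carries a carbon that in turn bears two methyl groups and a benzene ring, with a chlorine atom para to the point of attachment on that ring. On the product side stands one molecule, the cyclopropene `CC(C)([C:4]1=[CH:8][C:9]1([F:1])[F:2])c1ccc(Cl)cc1`, a ring of three carbons. In it C9-C8 and C9-C4 are the new bonds, and they join the carbene carbon to each end of the former triple bond. No bond between two atoms is gone on the product side; C8-C4, drawn triple in the alkyne, is drawn double in the ring. C9 has four neighbours in the product, F1, F2, C8 and C4, and it is the saturated corner of the ring. C8 has three neighbours, C4, C9 and its hydrogen. C4 has three as well: C8, C9 and the carbon that bears the methyl groups. Electronic energies in the gas phase are used throughout; both levels are run on one set of geometries, from B3LYP-D3(BJ)/def2-SVP; each reaction energy is taken between the separate, relaxed molecules of the two sides. For this step the calculation gives a reaction energy of -58.4 kcal/mol at B3LYP-D3(BJ)/def2-SVP and of -50.8 kcal/mol at ωB97M-V/def2-TZVP; the shift is +7.6 kcal/mol. For this class (239 counted steps), the shift has its median at +6.1 kcal/mol; +5.0 kcal/mol to +7.3 kcal/mol holds eight of ten; this step, one of those counted, lies over that span. For a further step in this class, the estimate of the reaction energy at ωB97M-V/def2-TZVP is the value at B3LYP-D3(BJ)/def2-SVP plus 6.1 kcal/mol; 1.2 kcal/mol is the margin (how far that span reaches from its median); that margin is on the change of level alone. For this step the rule yields -58.4 kcal/mol plus 6.1 kcal/mol, that is -52.3 kcal/mol; at ωB97M-V/def2-TZVP the calculation gives -50.8 kcal/mol, 1.5 kcal/mol away, outside the margin.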